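`O=S(=O)(N[C@H]1CCN([C@@H](C)C(=O)N2CCOCC2)C1=O)c1ccc(-c2s[c:4](Cl)[cH:5]n2)s1.[CH3:1]`

The bonds at stake are C5-C1 and C5-C4, in the reaction as drawn: `O=S(=O)(N[C@H]1CCN([C@@H](C)C(=O)N2CCOCC2)C1=O)c1ccc(-c2s[c:4](Cl)[cH:5]n2)s1.[CH3:1]>>O=C(N1CCOCC1)[C@@H](N1C([C@@H](NS(c2sc(C3S[C:4](Cl)[C@H:5](N=3)[CH3:1])cc2)(=O)=O)CC1)=O)C`. The step is an attack of a small carbon radical at a carbon of a five-membered aromatic ring. C5-C1 forms between the methyl radical, whose carbon is C1, and the ring carbon C5. No bond is drawn as breaking. C5-C4 turns into a single bond. The ring in question is five-membered and holds one nitrogen and one sulfur. C5 carries a hydrogen and is bonded to the ring nitrogen; C4 carries the chlorine and is bonded to the ring sulfur. The third ring carbon, between nitrogen and sulfur, carries a second five-membered ring with one sulfur, and that ring bears the sulfonamide. In the product C5 bears both its hydrogen and the new methyl group, and C4 is drawn with the chlorine and an unpaired electron.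

These structures leave several questions open. How close do C5 and C1 come at the saddle point? How far has C5-C4 changed there from its length in the reactant? How high is the barrier, and where does the step finish in energy?

In the calculation, the reactant ring has a C5-C4 length of 1.36 Å in the path's first minimum. The optimised transition state has C5-C1 at 2.19 Å at the saddle point and a C5-C4 distance of 1.38 Å at the transition state. The optimised product has a C5-C1 length of 1.53 Å at the path's product end and a C5-C4 distance of 1.50 Å at the path's product end.

For the numbers that remain, barriers start from the separated molecules, as gas-phase electronic energy. The neural network potential OrbMol v2 produced both energies and geometries. The calculation gives this addition a barrier of 7.2 kcal/mol. For the two sides of the step, it finds a -22.9 kcal/mol reaction energy between the separate, relaxed molecules of the two sides. One initial conformer underlies the barrier. The potential was built to copy ωB97M-V with def2-TZVPD. One shift fitted to DFT on related steps raised the energy of the separated reactants by four tenths of a kcal/mol.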